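What sits on the reacting atoms has to be read off the drawn step: `n1c(O)c(nnc1-c1cccc(C(F)(F)F)c1)[C:9](C)([O:8][C:7](=[O:3])C)[CH3:4]>>C[C:7](=[O:8])[OH:3].c1(cc(C(F)(F)F)ccc1)-c1nnc(c(O)n1)[C:9](=[CH2:4])C` C9 carries O8, a methyl group, the methyl carbon C4 and a ring of six atoms with three nitrogens. That ring bears a hydroxyl group on the carbon next to the one joined to C9, and a phenyl ring with a trifluoromethyl group on the carbon across from it. O8 joins C9 to C7, which carries a methyl group and the carbonyl oxygen O3. H4 sits on C4.

In kind, the step is a loss of acetic acid from an acetate.

Which bonds have to change? O3-H4 forms, while O8-C9 and C4-H4 break. C9-C4 becomes a double bond, C7-O3 turns into a single bond and C7-O8 rises to a double bond.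

What could be expected from these groups? The forecaster reasoned that ions would find no stabilisation in the gas phase. The forecaster expected O8-C9 to stretch much further than C4-H4. Such a structure should have an ion-pair-like acetate and a carbocation-like C9. A tertiary centre should normally favour this and lower the barrier. The forecaster reasoned that the electron-poor ring should offer little stabilisation of positive charge and should raise the barrier. Conjugation with the forming alkene and the donating hydroxyl group should offset part of that. The same ring should leave O8-C9 somewhat less broken than in a simple tertiary case. The forecaster expected C4-H4 to be stretched only moderately, with the proton nearer carbon than oxygen.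

What has to be known now is the geometry. The reactant has O8-C9 of length 1.46 Å at the reactant end and C4-H4 measuring 1.09 Å at the path's reactant end. The saddle point shows O3-H4 of length 1.40 Å and O8-C9 at 2.14 Å and C4-H4 at 1.26 Å. And the forming bond? The acid shows O3-H4 of length 0.99 Å at the path's product end. Take the carbon-oxygen bond: the blind forecast of 2.30 Å for O8-C9 in the transition structure proved 0.16 Å too long. The forecast of 1.27 Å for C4-H4 came out 0.01 Å too long.

Lengths alone leave open how much bonding remains at the saddle point. GFN2-xTB yielded the bond orders, of Wiberg's kind. The two breaking bonds have an O8-C9 bond order of 0.22 at the transition state and a C4-H4 bond order of 0.53. For the forming bond, the optimised structure has an O3-H4 bond order of 0.28. What of the bonds around C7? There the calculation assigns a C7-O3 bond order of 1.44 and a C7-O8 bond order of 1.48. The alkene carbons come with a C9-C4 bond order of 1.35.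

What is the barrier? Barriers count from the starting minimum, in gas-phase free energy (298 K, 1 atm, low modes treated after Grimme). A neural network potential named OrbMol v2 provided geometries and energies. The potential imitates ωB97M-V/def2-TZVPD. A small network taught on similar steps at the potential's target DFT level corrected each electronic energy. The calculation gives a barrier that comes to 41.3 kcal/mol. The blind guess of 40.0 kcal/mol for the barrier turned out 1.3 kcal/mol too low. One initial conformer stands behind the barrier.

Where does the step end? The two products come with an energy of reaction of 2.1 kcal/mol between the minima at either end, the products staying together as one complex. Not drawn is a hydrogen bond at the end, from the former H4 to a ring nitrogen. The thermal terms were taken from the potential without the correction.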